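The bonds come first: `[RhH:5]<-1(<-[CH:3]([C@H](C2C(c3c(C(C=2)=O)cccc3)=O)O)=[CH2:4]1)(<-[C-:1]#[O+])(<-[C-]#[O+])<-[P](C(C)(C)C)(C(C)(C)C)C(C)(C)C>>[Rh:5]([C@@H:3]([C@@H](O)C1C(c2ccccc2C(C=1)=O)=O)[CH3:4])(<-[C-:1]#[O+])(<-[P](C(C)(C)C)(C(C)(C)C)C(C)(C)C)<-[C-]#[O+]` In the drawing C4-H5 forms while Rh5-H5 and Rh5-C4 break. The step is a hydride shift from rhodium to the end carbon of a bound alkene. Now I look at the metal. In the starting complex Rh5 bears tri-tert-butylphosphine and two carbon monoxide ligands. The alkene holds Rh5 side-on through C3 and C4, and C1 belongs to a carbon monoxide ligand. The alkene starts turned across the bond from Rh5 to H5 and must line up on the way. On C3 hangs a carbon bearing a hydroxyl group, and that carbon joins a quinone ring fused to a benzene ring. In the end drawing C3 stays on Rh5 as an alkyl carbon, and C4 has become a methyl group. Behind both geometries and energies stands OrbMol v2, a neural network potential.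

The forecaster saw the structures, the kind of step and a remark on the starting form, and no number. It placed the alkene in the equatorial plane of a crowded metal hydride, and it reasoned that turning the alkene about its bond to Rh5 would weaken the metal's donation into it and drag the substituent on C3 past the huge phosphine, a substantial share of the barrier. The shift itself it judged easy on rhodium, as H5 moves with its spherical orbital and little reorganisation. Delivery to C4 left the metal on the substituted C3, a congested secondary alkyl beside the hydroxyl-bearing carbon and the quinone unit, and that crowding lifted its saddle above a typical linear insertion, while the compact carbonyl ligands and the electron-rich hydride pulled the other way. For the product it pictured a square-planar metal with a weak contact filling the open site, and it let the lost alkene bonding and the crowded alkyl offset the new carbon-hydrogen bond and the relief of crowding, leaving the step slightly uphill. It placed the saddle early to central, with Rh5-H5 stretched only modestly and C4-H5 still long.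

Now the calculation. OrbMol v2 was fitted to ωB97M-V/def2-TZVPD, and a small network trained at that level on like steps corrected its electronic energies. I take the energies first. Barriers start from the first minimum, in gas-phase electronic energy. I get a 17.8 kcal/mol barrier. The path was traced from one starting conformer. On the barrier the forecaster said 14.0 kcal/mol, which is 3.8 kcal/mol too low. The path also holds an activation barrier of 19.3 kcal/mol for the way back. The end lies 1.5 kcal/mol below the start. The forecast of 1.0 kcal/mol for end minus start came out 2.5 kcal/mol too high.

Now the geometry, bond by bond. Rh5-H5 is 1.54 Å in the starting form and 1.62 Å at the top of the barrier. The forecast of 1.64 Å for Rh5-H5 at the transition state was 0.02 Å too long. C4-H5 passes from 1.52 Å at the top of the barrier to 1.09 Å in the final form. For C4-H5 at the saddle the guess stood at 1.66 Å, 0.14 Å too long. Rh5-C4 measures 2.24 Å at the top of the barrier, and at the top of the barrier Rh5-C3 is 2.15 Å. C3-C4 is 1.39 Å in the starting form, 1.44 Å at the top of the barrier and 1.53 Å in the final form. At the top of the barrier Rh5-C1 stands at 1.96 Å; it is 1.92 Å in the starting form and 1.86 Å in the final form. The angle C3-Rh5-H5 is 73° at the top of the barrier, and the angle Rh5-H5-C4 is 91° at the top of the barrier.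

Last, the bookkeeping. Forms with the ligands rearranged were not computed. The electronic energies contain no zero-point energy, while a hydrogen moves in this step.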